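`FC(F)[C:9]#[N+:3][S-:7].FC(F)(F)[C:5]#[CH:2]`

Two bonds have to be made, C9-C5 and S7-C2, and no bond breaks outright. The whole change as drawn: `FC(F)[C:9]#[N+:3][S-:7].FC(F)(F)[C:5]#[CH:2]>>FC(F)[c:9]1[n:3][s:7][cH:2][c:5]1C(F)(F)F`. No atom is lost, and the product holds every atom of both molecules.

One molecule is `FC(F)[C:9]#[N+:3][S-:7]`. Its reacting stretch is the chain C9, N3, S7. C9 is triple-bonded to N3, N3 carries the formal positive charge, and S7, bonded to N3 alone, carries the formal negative charge. C9 also bears a difluoromethyl group, whose carbon holds two fluorines and one hydrogen. The chain therefore has two open ends, C9 and S7, with N3 between them.

The other molecule is `FC(F)(F)[C:5]#[CH:2]`, a chain of three carbons. Its triple bond runs between C5 and C2. C2 is the terminal carbon and carries one hydrogen. C5 carries a trifluoromethyl group, so the two ends of this triple bond are substituted differently.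

The product, `FC(F)[c:9]1[n:3][s:7][cH:2][c:5]1C(F)(F)F`, has a five-membered ring. Going round it, the atoms are S7, N3, C9, C5, C2, and back to S7. The nitrogen-sulfur link of the first molecule stays in place as a ring bond. C9-N3 and C5-C2, both triple as drawn in the reactants, are ring bonds in the product as well.

The groups stay on the atoms that brought them. The difluoromethyl group is on C9, the trifluoromethyl group is on C5, and the hydrogen is on C2. C9 and C5 are neighbours in the ring, so the two fluorinated groups stand on adjacent ring carbons. All five fluorines lie outside the ring. N3 and S7 carry no substituent in the product.

This reaction's class has a card, which rests on 59 reactions of our own computing; each is, as drawn, a 1,3-dipolar cycloaddition of a nitrile sulfide to an alkyne, and has a path that joins its two ends; all of them are computed here along the path that bonds the substituted carbon of the alkyne to the carbon end of the dipole, and vary in the group on the nitrile sulfide's carbon and in the group on the triple bond. Energies are electronic energies at ωB97M-V/def2-TZVP//B3LYP-D3(BJ)/def2-SVP in the gas phase; a barrier counts from the separated molecules. On the card the middle eight tenths of the barriers run from 5.0 kcal/mol to 13.3 kcal/mol, around a median of 6.8 kcal/mol. The card's test on itself: each member is left out in turn and given the median of the others; the mean absolute error is 3.2 kcal/mol, and 37% of the estimates lie within two kcal/mol. Left out in its turn, this reaction is given 7.2 kcal/mol. Its calculated barrier is 5.3 kcal/mol. Against the card's middle eight tenths this barrier lies inside the span. At 1.9 kcal/mol too high, the estimate's miss is smaller than the card's mean error of 3.2 kcal/mol. At the saddle point, C9-C5: between 2.31 Å and 2.45 Å in eight of ten of the card's reactions, 2.40 Å by the card's estimate, 2.38 Å in the calculation; S7-C2: between 2.55 Å and 2.75 Å in eight of ten of the card's reactions, 2.65 Å by the card's estimate, 2.73 Å in the calculation. The saddle point is early, judged by how far the bond changes have come.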